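A: Two bonds change in `C(CN1CCN(C(=O)Nc2ccc(cc2)Cl)CC1)n1c2cc(c[n:4]c2ccc1=O)OC.C[CH2:3][Br:8]>>O=c1n(CCN2CCN(C(=O)Nc3ccc(Cl)cc3)CC2)c2c(cc1)[n+:4](cc(OC)c2)[CH2:3]C.[Br-:8]`: N4-C3 forms and C3-Br8 breaks. As drawn, the step is a displacement of halide from an alkyl halide by a pyridine-type ring nitrogen.

B: What do the two sides show at those atoms?

A: In the substrate N4 is a neutral ring nitrogen and C3 is the methylene carbon of the bromoethane, bonded to Br8. In the product N4 bears the ethyl group and a formal positive charge, and Br8 stands alone as bromide. The rest of the substrate is drawn unchanged.

B: How high is the barrier for this step? And is that one number, or does it depend on the kind of energy and on the zero of the count?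

A: For this step, values are gas-phase electronic energy, measured from the isolated molecules, unless said otherwise. Coordinates and energies rest on a neural network potential, OrbMol v2. In the calculation the substrate and the bromoethane face a barrier of 27.3 kcal/mol in electronic energy above the separated molecules. The barrier rests on one initial conformer.

B: That is the bare electronic energy. What does free energy make of the same saddle point?

A: Free energy (low modes treated after Grimme, 1 atm and 298 K) in place of electronic energy raises the barrier measured from the separated molecules by 15.2 kcal/mol. The step then faces a barrier of 42.5 kcal/mol in free energy above the separate molecules.

B: What does the treatment of low modes after Grimme do?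

A: Each vibration's entropy is placed between that of a harmonic oscillator and that of a free rotor, and the softer the vibration, the closer to the rotor, while zero-point energy and enthalpy stay harmonic.

B: And the zero? Do the two partners, held in one minimum on the reactant side, give a count of their own?

A: They do. From the partners' complex the electronic barrier is 5.2 kcal/mol higher than from the isolated molecules. On that count the step faces a barrier of 32.5 kcal/mol in electronic energy above the complex of the two partners.

B: And the free energy on that same count?

A: There this step shows a barrier of 35.0 kcal/mol in free energy above the complex of both partners. The potential imitates ωB97M-V with def2-TZVPD.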